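Here is the step on our board, colleagues: `[C@@H:6]([O:7][C:9](=[O:1])C)([CH2:5]OCC1CCCc2cc(C)c(cc2C=1Cl)C)CN1CCN(c2ccc(C(F)(F)F)cc2)CC1>>[C:9]([OH:1])(C)=[O:7].C1Cc2c(cc(C)c(c2)C)C(Cl)=C(C1)CO/[CH:5]=[CH:6]\CN1CCN(c2ccc(C(F)(F)F)cc2)CC1`.

The forecaster pictured one concerted thermal event with no external base. It reasoned that O1 would reach back to H5 on C5 as the O7-C6 bond went.

In kind, the step is a loss of acetic acid from an acetate.

Let us read the drawing ourselves. O7-C6 breaks, C5-H5 breaks, and O1-H5 forms. C9-O1 drops to a single bond, C9-O7 turns into a double bond, and C6-C5 becomes a double bond. C6 bears the acetate and a methylene joined to the piperazine nitrogen, and its neighbour C5 bears the ether oxygen.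

Now we follow the forecaster's thinking on the height of the barrier. The forecaster expected O7-C6 to stretch well ahead of the proton transfer. That should leave some cationic character on C6 and some anionic character on the leaving acetate. The forecaster judged the secondary centre at C6 to be a help. The aminomethyl branch and the ether oxygen on C5 should withdraw electrons and slightly disfavour the positive charge on C6. Against that, the forecaster reasoned that the alkoxy group would make H5 a little more acidic and would stabilize the developing enol ether double bond. The forecaster expected these effects to roughly cancel. That would leave a barrier close to that of a simple secondary acetate. The forecaster reasoned that entropy would cost little and that the lost zero-point energy of the stretching carbon-hydrogen bond would lower the free energy barrier a little. The chloroalkene and the aryl piperazine should be spectators.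

On the lengths, the forecaster expected advanced cleavage of O7-C6 at the saddle point. It expected C5-H5 to be stretched as well with the proton slightly nearer carbon, since the proton transfer should be late.

Now we turn to the calculation. For the energies, barriers count from the minimum at the start of the path, in gas-phase free energy (low modes after Grimme, at 298 K and 1 atm). The energies and geometries were produced by the neural network potential OrbMol v2. The potential approximates ωB97M-V/def2-TZVPD. Each electronic energy carries a correction from a small network taught on related steps at the potential's target DFT level.

How high is the step? The computation finds a 48.2 kcal/mol barrier. The blind guess of 45.0 kcal/mol for the barrier lay 3.2 kcal/mol too low. For the overall balance of the step we have a 6.5 kcal/mol reaction energy, from the first minimum to the last, with the products together as one complex. The barrier belongs to one starting conformer.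

Next we look at the bonds one by one. Here, GFN2-xTB provided the Wiberg bond orders. The saddle point shows O1-H5 of length 1.37 Å at the saddle with an O1-H5 bond order of 0.32. In the acetic acid product we find O1-H5 of length 0.98 Å at the path's end. Inside the acetate unit, the saddle point has a C9-O1 bond order of 1.41 in the transition structure and a C9-O7 bond order of 1.50. Between the two carbons, the transition state carries a C6-C5 bond order of 1.36.

Now O7-C6, the bond that ties the acetate to its carbon. The saddle point carries an O7-C6 bond order of 0.25. The reactant has O7-C6 measuring 1.44 Å at the start of the path, and the saddle point has O7-C6 at 2.10 Å in the transition structure. As for this carbon-oxygen stretch, the forecast of 2.12 Å for O7-C6 proved 0.02 Å too long.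

That leaves C5-H5, the bond that holds H5 on its carbon. At the saddle point we read a C5-H5 bond order of 0.48. The reactant has C5-H5 of length 1.09 Å at the reactant end of the path, and the saddle point has C5-H5 of length 1.28 Å at the transition state. The forecast of 1.32 Å for C5-H5 lay 0.04 Å too long. The correction enters the electronic energy only, and the thermal terms are the potential's own.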